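`C[CH2:5][OH:6].C/[N:2]=[CH:7]/c1ccco1`

Which bonds does this step change, between which atoms, and what barrier does the calculation give for it? A methyl group and the oxygen O6 sit on C5 of ethanol, `C[CH2:5][OH:6]`, where C5 also carries H5 and O6 carries H6. In the imine `C/[N:2]=[CH:7]/c1ccco1`, a methyl group sits on N2, and a furan ring, joined through the ring carbon next to the ring oxygen, sits on C7. The reaction as drawn is `C[CH2:5][OH:6].C/[N:2]=[CH:7]/c1ccco1>>C[CH:5]=[O:6].C[NH:2][CH2:7]c1ccco1`. The step drawn here, read from left to right, is an uncatalysed transfer of two hydrogens from an alcohol to an imine. The two hydrogens that leave sit on adjacent atoms of ethanol, C5 and O6, and they arrive on adjacent atoms of the imine, C7 and N2. H5 passes from carbon to carbon: H5-C5 breaks and H5-C7 forms. H6 passes from oxygen to nitrogen: O6-H6 breaks and H6-N2 forms. C5-O6 rises to a double bond, and ethanol becomes acetaldehyde, `C[CH:5]=[O:6]`. C7-N2 drops to a single bond, and the imine becomes the amine `C[NH:2][CH2:7]c1ccco1`, in which N2 carries the former H6 and C7 carries the former H5 beside a second hydrogen. One level serves throughout, B3LYP-D3(BJ)/def2-SVP, and the energies are electronic; as its zero a barrier has the separated molecules; no structure was relaxed in a solvent model: each such model acts on the gas-phase geometries as they are. For this step the calculation gives a barrier of 19.2 kcal/mol in the gas phase and of 19.9 kcal/mol in a conductor-like polarizable continuum model of toluene, a shift of +0.7 kcal/mol with the change of medium. Taking the 167 counted steps of the class together, the shift of the barrier has +0.8 kcal/mol as its median and +0.4 kcal/mol to +1.1 kcal/mol as the span of eight in ten; this step is one of the counted; it lies within that span. When a further step of the class is taken up, the barrier in the conductor-like model of toluene is estimated as the one in the gas phase plus 0.8 kcal/mol; the margin that goes with the estimate is 0.4 kcal/mol, the farthest that the span runs from its median; that margin is on the change of medium alone. Carried out on this step, the rule gives 19.2 kcal/mol plus 0.8 kcal/mol, that is 20.0 kcal/mol; the barrier computed in the conductor-like model of toluene is 19.9 kcal/mol, so that 0.1 kcal/mol lies between the two, inside the margin; with nothing added the gap would be 0.7 kcal/mol. B3LYP-D3(BJ)/def2-SVP puts this step's gas-phase barrier too low: on the same geometries ωB97M-V/def2-TZVP gives 29.1 kcal/mol.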